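Read the ring of `CN1[CH2:8][CH:7]=[C:1](c2ccc(Br)cc2)[CH2:4]1` as a synthetic chemist reads any substrate, group by group. The ring nitrogen carries a methyl group and is bonded to C8 and to C4, and these are the two carbons that give up a hydrogen. C8 is a methylene carbon, with H8 as one of its two hydrogens, and its other ring neighbour is C7. C4 is a methylene carbon too, with H4 as one of its two hydrogens, and its other ring neighbour is C1. Between these two methylene ends lies the one carbon-carbon double bond of the ring, C7-C1. C7 bears one hydrogen. C1 bears a bromophenyl group, a benzene ring with the bromine para to the point of attachment, and C1 is bonded directly to C4.

The step as drawn is `CN1[CH2:8][CH:7]=[C:1](c2ccc(Br)cc2)[CH2:4]1>>Cn1[cH:8][cH:7][c:1](-c2ccc(Br)cc2)[cH:4]1.[H][H]`.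

The step drawn here, read from left to right, is a loss of dihydrogen from a five-membered ring (a 1,4-elimination across the ring).

On the right stands a pyrrole, with the methyl group still on the nitrogen and the bromophenyl group still on C1, and beside it a free hydrogen molecule. Two bonds break: H8-C8 and C4-H4. One bond forms: H8-H4, joining the two hydrogens that leave the ring. They come from the two carbons that flank the nitrogen, and each of these carbons keeps its other hydrogen. No bond of the ring skeleton is broken, and the five ring atoms stay joined as they were.

What changes inside the ring is where the double bonds are. C8-C7 rises to a double bond. C1-C4 rises to a double bond. C7-C1 drops to a single bond. The reactant ring therefore holds one double bond as drawn, and the product ring holds two. The bonds from the nitrogen to its methyl group and from C1 to the bromophenyl group appear unchanged on both sides of the arrow.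

Energies are electronic, at B3LYP-D3(BJ)/def2-SVP in the gas phase, counted from the minimum at the reactant end of the path; how far a bond has come means the share made of its change in Wiberg bond order between the path's two ends. The barrier comes to 45.7 kcal/mol, the reaction energy to +3.1 kcal/mol. At the saddle point H8-H4 measures 1.12 Å (bond order 0.39), H8-C8 measures 1.51 Å (bond order 0.47) and C4-H4 measures 1.49 Å (bond order 0.49). There the three forming and breaking bonds have come 45% of their way on the mean; in its class, 128 steps computed alike, the median is 47% and eight of ten lie between 45% and 55%: this step lies at the lower edge of that span, within a point of its end. These steps split at their median reaction energy, +10.1 kcal/mol: the less uphill half has its saddle points at a median of 45%, the other half at 48%: in this class the bonds have come less far at the saddle points of the less uphill steps; this step is of the less uphill half. Three classes, computed alike and ordered by their median reaction energies, each with that median and, behind it, the median of how far the bonds have come at its saddle points: an allylboration of an aldehyde, 67 steps: -36.4 kcal/mol, 38%; a [2+2] cycloaddition of two ketenes to a 4-alkylidene beta-lactone (the diketene type), 251 steps: -30.8 kcal/mol, 33%; this step's class, 128 steps: +10.1 kcal/mol, 47%. Eight of ten or more of the steps of this step's class keep within 8 points of its median; allow for as much on a next step of the class; less far the less uphill that next step is.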